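Start with what is drawn. The reactant `C/N=[C:6](/C)[CH2:8][C:3](N)=[O:1]` has a methylene carbon, C8, sitting between two unsaturated carbons. On one side is C6, which carries a methyl group and a double bond to a nitrogen that bears its own methyl group. On the other side is C3, the carbon of a primary amide, with an amino group and a double bond to O1. In the product `C/N=[C:6](/C)[O:1][C:3](N)=[CH2:8]` the carbon C6 has moved from carbon to oxygen. C6-O1 forms and C6-C8 breaks. C3-C8 rises to a double bond, and C3-O1 drops to a single bond. The four reacting atoms C6, C8, C3 and O1 make up a ring of four atoms at the transition state.

What would one expect from these structures alone? The forecaster reasoned that a shift across four centres should be geometrically cramped and electronically unfavourable, so that the barrier should stand above those of ordinary additions. The forecaster thought that the amino group on C3 would push electron density onto O1, and that the nitrogen on C6 could take up the incoming pair. The forecaster argued that the electrons of the breaking carbon-carbon bond would be taken up most easily once the oxygen had attacked, so it expected the carbon-oxygen bond to develop first and the carbon-carbon bond to break afterwards. From that the forecaster pictured a path in two stages, which would be an addition followed by a fragmentation over one transition state. The forecaster judged the product to be above the reactant in energy, and it expected a late transition state for that reason.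

Now walk along the path. Two conventions are needed for that: what follows is electronic energy at B3LYP-D3(BJ)/def2-SVP in the gas phase wherever nothing else is named, with each barrier counted from the minimum at the reactant end of the path, and by bond order is meant the Wiberg bond order in the IAO basis.

The place to look at the start of the stretch is the pair of bonds at C6, the old one to carbon and the new one to oxygen. The calculation finds that 2% into the stretch of the path in which the bonds change, the electronic energy at B3LYP-D3(BJ)/def2-SVP in the gas phase stands at 22.2 kcal/mol above the minimum at the reactant end of the path; C6-O1 is 2.28 Å long (bond order 0.04), C6-C8 is 1.69 Å long (0.89).

Where does the top of the path lie? According to the calculation, the transition state lies at 58% of the stretch of the path in which the bonds change. At that top the calculation gives a barrier of 63.0 kcal/mol in electronic energy above the minimum at the reactant end of the path at B3LYP-D3(BJ)/def2-SVP in the gas phase. Single-point energies on the same geometries give a barrier of 65.5 kcal/mol in electronic energy above the minimum at the reactant end of the path at ωB97M-V/def2-TZVP//B3LYP-D3(BJ)/def2-SVP in the gas phase. On the height of the barrier, the blind forecast of 55.0 kcal/mol for the barrier in electronic energy above the minimum at the reactant end of the path at B3LYP-D3(BJ)/def2-SVP in the gas phase came out 8.0 kcal/mol too low. On the position of the top, the blind forecast that the transition state would be late does not hold: judged by how far the bond changes have come, the transition state is central.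

Beyond the top, the same two bonds at C6 are again what to watch. The calculation finds that 76% into the stretch of the path in which the bonds change, the electronic energy at B3LYP-D3(BJ)/def2-SVP in the gas phase stands at 55.3 kcal/mol above the minimum at the reactant end of the path; C6-O1 is 1.71 Å long (bond order 0.63), C6-C8 is 2.39 Å long (0.10).

Do the two bonds change one after the other? On the sequence, the blind forecast that C6-O1 would change before C6-C8 along the path has the numbers leaning against it: the bond orders given above put the breaking of C6-C8 ahead, though the lead is not wide enough on every measure for a firm call. On the shape of the path as a whole, the forecast that the path would run in two stages does not hold: the path has a single stage.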